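Notes to self. To make in `C1CC1[C:3]#[N+:7][O-:8].C1CC1[C:1]#[CH:4]>>C1CC1[c:3]1[n:7][o:8][cH:4][c:1]1C1CC1`: C3-C1 and O8-C4. Nothing in the drawing has to break outright, but the triple bonds C3-N7 and C1-C4 both end up as ring bonds of the product. The step drawn here, read from left to right, is a 1,3-dipolar cycloaddition of a nitrile oxide to an alkyne. Partner A is `[O-:8][N+:7]#[C:3]C1CC1`, which bears C3, N7 and O8, and partner B is `[CH:4]#[C:1]C1CC1`, which bears C1 and C4.

Now the structures. The chain C3, N7, O8 has its formal positive charge on N7 and its formal negative charge on O8. Each new bond uses one end of that chain. A three-membered ring sits on C3 and another on C1, while C4 carries a hydrogen. The drawn product pairs C3 with C1 and O8 with C4, so the two three-membered rings end up on neighbouring atoms of the new ring. Going round that ring: C3, N7, O8, C4, C1, five atoms in all.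

Open points. How long are C3-C1 and O8-C4 at the saddle point? Does one partner hand electrons to the other? How high is the climb, what does it cost to bend each partner into shape, and where does the step end?

The optimised saddle point has a single imaginary frequency of 429i cm-1. Its two new contacts come to 2.23 Å for C3-C1 and 2.30 Å for O8-C4 at the transition state. For scale, the path finishes with a C3-C1 distance of 1.44 Å at the product end of the path and an O8-C4 distance of 1.34 Å.

On definitions, the bond orders are of Wiberg's kind, in the IAO basis and the charges are IAO charges, at B3LYP-D3(BJ)/def2-SVP. The new bonds show a bond order of 0.26 for C3-C1 at the transition state and a bond order of 0.22 for O8-C4. Meanwhile the existing framework shows a bond order of 2.10 for C3-N7, a bond order of 2.58 for C1-C4 and a bond order of 1.40 for N7-O8. Which new bond has come further? C3-C1 stands at 21% of its change in bond order, and O8-C4 stands at 18% of its change in bond order. At the transition state, C3-C1 and O8-C4 are about equally far along. Where does this structure lie between the two ends? The two forming bonds have made 20% of their change in bond order on average at the transition state, and the transition state is early. What about the shape of the path? The path runs in one stage.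

Next, electrons. The saddle point shows a net charge of 0.00 e on partner A at the transition state and a net charge of 0.00 e on partner B at the transition state. On the orbital side, the gap from the HOMO of partner A to the LUMO of partner B at B3LYP-D3(BJ)/def2-SVP, 7.4 eV, and the gap from the HOMO of partner B to the LUMO of partner A at B3LYP-D3(BJ)/def2-SVP, 7.3 eV, are about the same.

Now the energies. Unless the sentence names something else, read every energy as electronic energy at M06-2X/def2-TZVP on geometries from B3LYP-D3(BJ)/def2-SVP in the gas phase and every barrier as measured from the complex of the two partners. How high is the climb? The calculation gives a barrier that comes to 24.2 kcal/mol above the complex of the two partners, in electronic energy at M06-2X/def2-TZVP//B3LYP-D3(BJ)/def2-SVP in the gas phase.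

What does bending each partner into shape cost? The electronic distortion energy of partner A at B3LYP-D3(BJ)/def2-SVP in the gas phase, 17.7 kcal/mol, is larger than that of partner B, 6.6 kcal/mol. How does that cost combine with the attraction between the partners? The 17.7 kcal/mol of electronic energy to distort partner A, the 6.6 kcal/mol of electronic energy to distort partner B and the electronic interaction energy of -12.8 kcal/mol between them add up to the barrier of 11.5 kcal/mol in electronic energy above the separated molecules at B3LYP-D3(BJ)/def2-SVP in the gas phase.

Where does the step end? The step closes with a reaction energy of -72.4 kcal/mol between the minima at the two ends of the path, in electronic energy at M06-2X/def2-TZVP//B3LYP-D3(BJ)/def2-SVP in the gas phase.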